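Bonds first, on this step: `[Pd:3](<-[P:6](c1ccccc1-c1c(OC)cccc1OC)(C1CCCCC1)C1CCCCC1)([Br:5])[CH2:1][CH2:4]c1c(Nc2c(cccc2)-c2n[nH]c(n2)S)c(c(cc1)C)Cl>>[PdH:3]<-1(<-[CH:4](c2c(c(c(cc2)C)Cl)Nc2c(cccc2)-c2nc(S)[nH]n2)=[CH2:1]1)([Br:5])<-[P:6](c1ccccc1-c1c(cccc1OC)OC)(C1CCCCC1)C1CCCCC1`. In the drawing Pd3-H4 forms while C4-H4 breaks; C4 joins Pd3 as part of the bound alkene. What happens here is the loss of a beta hydrogen from a palladium alkyl to the metal. The chain on Pd3 runs from C1 to C4, and C4 bears an aryl ring with chlorine, methyl and an amino link to a phenyl ring carrying a triazole thiol. The neural network potential OrbMol v2 gave the geometries and energies. In the starting complex Pd3 bears a dimethoxybiphenylyl dicyclohexylphosphine and bromide. The drawing omits it, but at the start H4 and C4 are already held by Pd3, an agostic contact. On Pd3, C1 lies opposite P6 at the start and the former H4 opposite Br5 at the end, and no rearranged form was examined.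

The forecaster saw the drawing, the kind of step and a note on the starting form, and no number. It reasoned that the side-on hold on Pd3 had already paid for opening a site, leaving only a shallow slide of H4 from C4 onto the metal over a small barrier. It placed H4 finally opposite Br5, a comfortable seat for a strong donor, and the new alkene opposite P6, where that alkene would hold on somewhat weakly. It judged that the heavily substituted aryl ring on C4, pressing against the cyclohexyl groups and the biaryl arm, would help loosen the alkyl, while the benzylic C4 would weaken the breaking bond a little. It allowed the growing styrene-like alkene some conjugation, limited by the twist from the ortho group. Trading a strong sigma bond to carbon for pi donation, it thought, left the hydride-alkene form a little uphill of the agostic alkyl, with a very small way back. At the saddle point it pictured Pd3-H4 nearly formed and C4-H4 well stretched.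

OrbMol v2 imitates ωB97M-V/def2-TZVPD, and a small network taught at this level on like steps corrected the electronic energies. Now the energies, starting from the reactant form. Gas-phase electronic energy is meant, counted from the starting minimum, if nothing else is said. The path passes through a saddle point 1.7 kcal/mol above the start in electronic energy. The barrier is that of a single starting conformer. The guess for the barrier in electronic energy, 5.0 kcal/mol, lay 3.3 kcal/mol too high. The step also carries 1.5 kcal/mol as the free energy of activation at 298 K and one atmosphere (low modes treated after Grimme). The thermal terms were taken from the uncorrected potential. Counted from the start, the final form is 2.9 kcal/mol lower in electronic energy. On end minus start in electronic energy the forecaster named 3.0 kcal/mol, which is 5.9 kcal/mol too high. In free energy at 298 K, the end minus the start is -3.0 kcal/mol.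

Now the atoms. C4-H4 runs from 1.21 Å in the reactant form to 1.62 Å at the transition state. The guess for C4-H4 at the saddle point, 1.50 Å, ended up 0.12 Å too short. Pd3-H4 runs from 1.56 Å at the saddle point to 1.52 Å in the product form. On Pd3-H4 at the saddle point the forecaster offered 1.60 Å, which is 0.04 Å too long. Pd3-C4 goes from 2.32 Å in the reactant form to 2.27 Å at the saddle. At the saddle point Pd3-C1 reads 2.12 Å; it is 2.01 Å in the reactant form and 2.35 Å in the product form. In the reactant form C1-C4 is 1.48 Å, at the saddle point 1.40 Å, in the product form 1.35 Å. Pd3-P6 moves from 2.41 Å in the reactant form to 2.34 Å at the saddle point and to 2.26 Å in the product form. Pd3-Br5 passes from 2.46 Å through 2.52 Å at the transition state to 2.57 Å. In the reactant form the angle C1-Pd3-Br5 is 88°, at the saddle point 87°, in the product form 80°.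

Two cautions to finish. In one direction, forward or back, the barrier lies near the method's error. The electronic energies hold no zero-point energy, while a hydrogen moves in this step.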